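Which bonds have to be made and broken, by their atom labels, when you read `Brc1ccc([C:11]2=[CH:6][C@H:4]3[CH:8]=[CH:1][C@@H:5]2[CH2:7][CH2:10]3)cc1>>Brc1ccc(-[c:11]2[cH:6][cH:4][cH:8][cH:1][cH:5]2)cc1.[CH2:7]=[CH2:10]`? As drawn, from left to right, this step is a retro-Diels-Alder loss of an alkene from a bicyclooctadiene to an arene.

Start with the reactant. You have a bicyclic diene with its two bridgeheads at C4 and C5, each bearing one hydrogen. Three two-carbon bridges join them. One runs from C4 through C6 and C11 to C5 and holds a double bond. A second runs from C4 through C8 and C1 to C5 and also holds a double bond. A third runs from C4 through C10 and C7 to C5 and is saturated.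

What sits at the reacting atoms? C6, C8 and C1 each bear one hydrogen, C7 and C10 each bear two, and C11 bears a para-bromophenyl group.

Which bonds go? Two single bonds break, C4-C10 and C5-C7, one at each bridgehead, and both belong to the saturated bridge. Does any pair of separate atoms have to join? No: every other change lies in a bond already drawn. C7-C10 rises to a double bond, and that bridge leaves as ethene. C4-C6, C4-C8, C11-C5 and C5-C1 gain double-bond character. C6-C11 and C1-C8 drop from drawn double bonds to bonds of the new ring.

And what is new in the larger product? A benzene ring, running C11, C6, C4, C8, C1, C5, now stands where the bicycle stood, and C4 and C5 each bear one hydrogen and a place in that ring alone. Bromine stays at the para position of its own ring, and the bond from that ring to C11 stands on both sides.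

On geometries from B3LYP-D3(BJ)/def2-SVP throughout: electronic energies in the gas phase, with barriers from the reactant at its lowest located minimum. The barrier of this step: 29.4 kcal/mol at B3LYP-D3(BJ)/def2-SVP; 26.8 kcal/mol at B3LYP-D3(BJ)/def2-TZVP; the move, -2.6 kcal/mol. The class's own record, 112 steps computed alike: a median move of -2.5 kcal/mol, eight of ten from -2.8 kcal/mol to -2.1 kcal/mol: this step lies inside that span. For a next step of this class computed alike: add the class's median to the barrier at B3LYP-D3(BJ)/def2-SVP and allow for 0.4 kcal/mol: in eight of ten or more of these steps the sum lay that near the barrier at B3LYP-D3(BJ)/def2-TZVP. For this step the sum is 26.9 kcal/mol and the barrier at B3LYP-D3(BJ)/def2-TZVP 26.8 kcal/mol: 0.1 kcal/mol apart, within the allowance; without the median added the miss is 2.6 kcal/mol; this step is itself among the 112 steps counted. With the geometries unchanged, a better level, ωB97M-V/def2-TZVP, gives this step a barrier of 35.5 kcal/mol.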